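How high is the barrier when an iridium hydride complex reduces a ketone held in a lactam ring beside a pyrrole? The step is `COc1ccc(-n2ccc3c2C(=O)NCC[C:3]3=[O:7])cc1.[IrH+:1]<-1<-2<-3<-45(<-[NH2:5]CC[N:6]5S(=O)(c5ccc(cc5)C)=O)<-[c]5(C)[c]1([c]4([c]2([c-]35C)C)C)C>>COc1ccc(-n2ccc3c2C(=O)NCC[C@@H:3]3[OH:7])cc1.[Ir+:1]1<-2<-3<-4<-5(<-[c]6([c-]5([c]4(C)[c]3(C)[c]62C)C)C)[N:6](S(c2ccc(C)cc2)(=O)=O)CC[NH:5]1`. The step is a transfer of two hydrogens, one from iridium and one from nitrogen, to a carbonyl group. In the drawing C3-H1 and O7-H5 form while Ir1-H1 and N5-H5 break. The neural network potential OrbMol v2 produced structures and energies. At the start Ir1 holds pentamethylcyclopentadienyl and a tosylated ethylenediamine. On the partner, C3 carries O7 as a ketone and is bonded to a carbon of the pyrrole ring, which shares a bond with the lactam ring. The pyrrole nitrogen carries a methoxyphenyl group. The charges drawn on the metal and on its ring cancel, and the complex is neutral. The two molecules form a single complex at the start and at the end.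

The forecaster had the drawing, the kind of step, the method and a note on the starting form, but no number. The forecaster reasoned that the electron-rich ring on the metal made H1 more hydridic, while coordination and the tosyl group on N6 acidified the proton on N5. It took that same group to stabilise the amido product by drawing charge from the metal, with N5 donating into the emptied site, and it pictured a single concerted, asynchronous outer-sphere step through a cyclic array of atoms, with hydride moving ahead of proton. The weak point, in its view, was the acceptor: the pyrrole nitrogen pushed density through the ring into O7, which left C3 a poor electrophile, yet O7 was a good hydrogen-bond acceptor and held H5 firmly in the starting complex. It reasoned that this bound, conjugated start lowered the reference energy and raised the barrier relative to a simple aryl ketone, and that reduction further cost the conjugation and bent C3 out of the ring plane, though the lactam ring was flexible. It also noted that nothing around the molecules stabilised charge separation at the saddle. It judged the step mildly uphill, as a strong metal-hydride bond and a conjugated carbonyl were lost, offset by the alcohol, the stabilised amido and perhaps a hydrogen bond from the alcohol to N5. From an uphill step it expected a somewhat late saddle for hydride transfer, with the bond to the metal stretched only modestly.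

The calculation speaks on each count. OrbMol v2 was fitted to ωB97M-V/def2-TZVPD; a small network trained at that level on like steps corrected its electronic energies. The electronic energies contain no zero-point energy, while a hydrogen moves in this step. The scale is gas-phase electronic energy, from the starting minimum. The step demands a climb of 25.4 kcal/mol to the saddle point. Just one starting arrangement and conformer of the partners was followed. On the barrier the forecaster named 13.0 kcal/mol, which is 12.4 kcal/mol too low. The step ends 12.6 kcal/mol above its start. For end minus start the forecast was 5.0 kcal/mol, 7.6 kcal/mol too low.

Geometry follows the energies. At the transition state the hydride lies nearer to carbon than to the metal but still bridges both, and the proton is on the move. The path of the proton comes first. N5-H5 is 1.02 Å in the reactant form and 1.20 Å at the saddle. The angle N5-H5-O7 measures 167° at the saddle. No length is given for O7-H5 at the transition state, where the method is less certain. In the product form O7-H5 comes to 0.98 Å. O7-C3 moves from 1.22 Å in the reactant form to 1.32 Å in the transition structure and to 1.42 Å in the product form. The metal and its nitrogens come next. Ir1-N5 is 2.14 Å in the reactant form, 2.09 Å in the transition structure and 1.98 Å in the product form. At the transition state Ir1-N6 measures 2.10 Å; it is 2.13 Å in the reactant form and 2.02 Å in the product form. The path of the hydride comes last. In the reactant form Ir1-H1 is 1.59 Å, at the saddle point 1.87 Å. The guess for Ir1-H1 in the transition state, 1.73 Å, was 0.14 Å too short. The angle Ir1-H1-C3 measures 156° in the transition structure. C3-H1 is 1.26 Å at the transition state and 1.10 Å in the product form. For C3-H1 in the transition state the guess stood at 1.50 Å, 0.24 Å too long.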